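`F[B-:3](F)([CH2:8][CH:2]=[CH2:9])[N+:6](Cc1cccnc1)=[CH2:4]`

The bonds change in a ring of six atoms, B3, C8, C2, C9, C4 and N6, in the reaction `F[B-:3](F)([CH2:8][CH:2]=[CH2:9])[N+:6](Cc1cccnc1)=[CH2:4]>>F[B:3](F)[N:6](Cc1cccnc1)[CH2:4][CH2:9][CH:2]=[CH2:8]`. As drawn, from left to right, this step is a transfer of the allyl group from boron to the imine carbon within the adduct of an allylborane with an imine, over a ring of six, giving an aminoborane. The reactant, `[CH2:9]=[CH:2][CH2:8][B-:3](F)(F)[N+:6](=[CH2:4])Cc1cccnc1`, is a single molecule with two formal charges, minus on B3 and plus on N6. The allyl group stands on B3 through its methylene end C8, and its double bond lies between C2 and the terminal carbon C9. N6 is double-bonded to C4, the imine carbon, which is a methylene end with no substituent other than hydrogen. B3 also bears two fluorine atoms. N6 also bears a methylene link to a pyridine ring, attached at the position meta to the ring nitrogen. The product, `[CH2:8]=[CH:2][CH2:9][CH2:4][N:6](Cc1cccnc1)[B:3](F)F`, is a single molecule with no formal charge on any atom. The new bond is C9-C4, between the terminal alkene carbon of the allyl group and the imine carbon. The bond that is gone is C8-B3, and B3 has three neighbours on the product side. C9-C2 drops to a single bond, and C2-C8 rises to a double bond. N6-C4 drops to a single bond. On the product side, N6 carries a chain of four carbons, C4, C9, C2 and C8, which ends in a terminal alkene with C8 as its methylene end. In this class one molecule becomes another; energies, geometries and harmonic frequencies alike come from B3LYP-D3(BJ)/def2-SVP, gas phase; a reaction energy here is the product side's energy less the reactant side's, taken between the reactant and the product, each at its lowest located minimum; the free energies refer to 298.15 K and to ideal gases at 1 atm each; by the entropy term is meant minus the temperature times the step's change of entropy: plus where entropy falls, minus where it rises. For this step the calculation gives a reaction energy of -24.1 kcal/mol in electronic energy and of -23.2 kcal/mol in free energy: its correction is +0.9 kcal/mol. The correction splits into +1.8 kcal/mol from zero-point energy and thermal enthalpy and -0.9 kcal/mol from the entropy term. Over 17,607 computed steps of every class in which one molecule becomes another (up to 26 non-hydrogen atoms), the corrections have their median at +0.1 kcal/mol; -1.6 kcal/mol to +3.1 kcal/mol holds four in five; where no class is known, the rule by the count of molecules adds nothing to the electronic reaction energy; keep a margin of 3.0 kcal/mol. Counting this class alone, 192 steps give a median correction of +1.5 kcal/mol, four in five between +0.5 kcal/mol and +2.6 kcal/mol; the step told here stands inside that range. The reaction energy in free energy of a further step of this class is estimated as its electronic reaction energy plus 1.5 kcal/mol, the margin being 1.1 kcal/mol, the greatest distance from the median inside that range; at least four in five of the counted steps lie within it; such a margin covers the correction alone and says nothing of how accurate either reaction energy is; the class's margin, 1.1 kcal/mol, is more than half of its median correction's 1.5 kcal/mol: the class's rule tells the sign of the correction rather than its size. Here the rule by the count of molecules leaves -24.1 kcal/mol as it stands, and the calculation gives -23.2 kcal/mol: a gap of 0.9 kcal/mol, inside that rule's margin of 3.0 kcal/mol. The class's rule, worked likewise: -24.1 kcal/mol plus 1.5 kcal/mol gives -22.6 kcal/mol, and that lies 0.6 kcal/mol from the computed -23.2 kcal/mol, inside the class's margin of 1.1 kcal/mol; the nearer estimate is the class's.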